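Which bonds change when this compound rearranges, and how high is its barrier?

Let us begin with the drawing, which already tells you a great deal: `CC(C)(C)O/[CH:6]=[CH:7]/[O:8][CH2:4][CH:5]=[CH2:9]>>CC(C)(C)O[C@H:6]([CH2:9][CH:5]=[CH2:4])[CH:7]=[O:8]`. On the left, C6 and C7 are joined by a double bond, and each carries one hydrogen. C6 also carries the tert-butoxy group through that group's oxygen, while C7 carries O8. O8 links C7 to C4, a methylene carbon. C4 is attached to C5, and C5 is double-bonded to C9, a methylene end. So the chain C6, C7, O8, C4, C5, C9 has a double bond at each end and the O8-C4 bond in the middle. The tert-butoxy group lies outside this chain, and none of its bonds is among those that change.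

Now read the right side. C6 carries the tert-butoxy group, one hydrogen, C7 and also C9. C7 and O8 make up an aldehyde group, and C9 leads through C5 to C4, which is now the methylene end of an allyl chain. Nothing joins or leaves, so the product is an isomer of the reactant. C6 bears four different groups in the product, and the drawing gives it one configuration.

Go through the chain atom by atom. The C6-C9 bond forms. The O8-C4 bond breaks. C7-O8 rises to a double bond, and so does C4-C5. C6-C7 drops to a single bond, and so does C5-C9. In the calculation, all of this passes through one saddle point, where the reacting atoms form a chair-shaped ring of six atoms.

How high is that saddle point? Each number in a solvent rests on single points at the gas-phase geometries, in electronic energy at B3LYP-D3(BJ)/def2-SVP, and is set against the gas phase; the barrier is counted from the minimum at the reactant end of the path; up to 0.5 kcal/mol counts as about the same. For this step the calculation finds a barrier of 21.6 kcal/mol in the gas phase. Acetonitrile lowers the barrier by 1.1 kcal/mol in the conductor-like model and lowers it by 1.2 kcal/mol in SMD. Toluene lowers the barrier by 0.6 kcal/mol in the conductor-like model and lowers it by 0.8 kcal/mol in SMD. Between the two solvents in the conductor-like model the barrier differs by 0.5 kcal/mol, which counts as about the same. Charges are IAO charges. The labelled atoms are C6, C7, O8, C4, C5 and C9 of the chain as drawn, and at them the C6-C9 bond forms, the O8-C4 bond breaks, C7-O8 and C4-C5 rise to double bonds, and C6-C7 and C5-C9 drop to single bonds. Signs aside, the labelled atoms bear 0.31 e more charge at the transition state than at the reactant end of the path. Take 100 steps computed alike whose labelled atoms bear over 0.10 e more charge, signs aside, at the transition state: acetonitrile in the conductor-like model lowers the barrier in 64 of them, leaves it about the same in 20 and raises it in 16; this step is among the 64 with the lower barrier; in SMD acetonitrile lowers this step's barrier.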